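In `C[C:4]#[C:6]c1ccccn1` the alkyne carbon C4 carries a methyl group, and the alkyne carbon C6 carries a pyridine ring. In `[CH2:1]=[S+:8][O-:5]` the sulfur S8, with its formal positive charge, is bonded to the methylene carbon C1 and to the oxygen O5, which has the formal negative charge. The step as drawn is `[CH2:1]=[S+:8][O-:5].C[C:4]#[C:6]c1ccccn1>>C[C:4]1=[C:6](c2ccccn2)[O:5][S:8][CH2:1]1`. As drawn, from left to right, this step is a 1,3-dipolar cycloaddition of a sulfine (a thiocarbonyl oxide) to an alkyne. C1-C4 and O5-C6 form, C1-S8 drops to a single bond, C4-C6 drops from a triple to a double bond, and a five-membered ring closes through C1, C4, C6, O5 and S8.

The forecaster judged that neither group on the alkyne would strongly activate it. It reasoned that this partner would behave like an ordinary internal aryl alkyne. The forecaster thought the sulfine a sluggish partner because its heavy sulfur centre and delocalized oxygen would make the frontier-orbital match only moderate. The barrier should then be that of an unactivated partner. For the energy of the whole step, the forecaster reasoned that trading two pi bonds for two new single bonds would release a great deal of energy. It expected the weak carbon-sulfur pi bond and the weak sulfur-oxygen single bond left in the ring to hold that gain back, but it was mistaken about the pi bond, which is lost in the step, so that its weakness adds to the gain. On the forecaster's reasoning, the step should be exothermic, though short of extreme.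

For what comes next, the level is ωB97M-V/def2-TZVP//B3LYP-D3(BJ)/def2-SVP in the gas phase and the energies are given in electronic energy, unless something else is named; a barrier is counted from the separated molecules. The calculation finds a barrier in electronic energy above the separated molecules at ωB97M-V/def2-TZVP//B3LYP-D3(BJ)/def2-SVP in the gas phase that comes to 23.0 kcal/mol. The blind forecast of 20.0 kcal/mol for the barrier in electronic energy above the separated molecules at ωB97M-V/def2-TZVP//B3LYP-D3(BJ)/def2-SVP in the gas phase came out 3.0 kcal/mol too low.

Zero-point energy enters next, with a barrier in electronic energy with zero-point energy above the separated molecules at ωB97M-V/def2-TZVP//B3LYP-D3(BJ)/def2-SVP in the gas phase that comes to 24.3 kcal/mol. The enthalpy of activation is the heat content of the transition state minus that of the starting molecules, with zero-point and thermal motion included. On that scale the step has a barrier in enthalpy above the separated molecules at ωB97M-V/def2-TZVP//B3LYP-D3(BJ)/def2-SVP in the gas phase that comes to 23.7 kcal/mol. Passing to free energy, the calculation reports a barrier in free energy (harmonic, 1 atm) above the separated molecules at ωB97M-V/def2-TZVP//B3LYP-D3(BJ)/def2-SVP in the gas phase that comes to 36.9 kcal/mol. The treatment of the low modes then gives a barrier in free energy (low modes after Grimme, 1 atm) above the separated molecules at ωB97M-V/def2-TZVP//B3LYP-D3(BJ)/def2-SVP in the gas phase that comes to 37.2 kcal/mol. The standard state comes last, with a barrier in free energy (harmonic, 1 M) above the separated molecules at ωB97M-V/def2-TZVP//B3LYP-D3(BJ)/def2-SVP in the gas phase that comes to 35.0 kcal/mol and a barrier in free energy (low modes after Grimme, 1 M) above the separated molecules at ωB97M-V/def2-TZVP//B3LYP-D3(BJ)/def2-SVP in the gas phase that comes to 35.3 kcal/mol.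

The minimum at the reactant end of the path, the complex of the two partners, serves as a second zero, and from it the climb appears as a barrier in electronic energy above the complex of the two partners at ωB97M-V/def2-TZVP//B3LYP-D3(BJ)/def2-SVP in the gas phase that comes to 27.0 kcal/mol. From that complex the free energy gives a barrier in free energy (low modes after Grimme, 1 M) above the complex of the two partners at ωB97M-V/def2-TZVP//B3LYP-D3(BJ)/def2-SVP in the gas phase that comes to 29.1 kcal/mol.

The step has a -51.7 kcal/mol reaction energy in electronic energy between the separate, relaxed molecules of the two sides at ωB97M-V/def2-TZVP//B3LYP-D3(BJ)/def2-SVP in the gas phase. The blind forecast of -38.0 kcal/mol for the reaction energy in electronic energy between the separate, relaxed molecules of the two sides at ωB97M-V/def2-TZVP//B3LYP-D3(BJ)/def2-SVP in the gas phase came out 13.7 kcal/mol too high. The path has a -47.7 kcal/mol reaction energy in electronic energy between the minima at the two ends of the path at ωB97M-V/def2-TZVP//B3LYP-D3(BJ)/def2-SVP in the gas phase. The same path carries a -58.1 kcal/mol reaction energy in electronic energy between the minima at the two ends of the path at B3LYP-D3(BJ)/def2-SVP in the gas phase.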